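Take the groups on the reacting atoms in `C[CH:9]=[N+:8]=[N-:1].CS[C:2]1=[CH:3]C(=O)C=CC1=O>>CS[C@:2]12C(=O)C=CC(=O)[C@H:3]1[C@H:9](C)[N:8]=[N:1]2`, and read them off with me. C2 carries the methylthio group and is bonded to a ring carbonyl carbon. C3 carries one hydrogen and is bonded to the other ring carbonyl carbon. C9 carries a methyl group and one hydrogen, while N8 stands between C9 and the terminal nitrogen, N1. Partner A is `C[CH:9]=[N+:8]=[N-:1]`, which bears N1, N8 and C9, and partner B is `CS[C:2]1=[CH:3]C(=O)C=CC1=O`, which bears C2 and C3. The step drawn here, read from left to right, is a 1,3-dipolar cycloaddition of a diazo compound to an alkene.

What has to happen, then? You can see two new bonds in the product, C9-C3 and N1-C2, and they close a five-membered ring of N1, N8, C9, C3 and C2. As drawn, C9-N8 drops to a single bond, and C3-C2 drops to a single bond as well. That leaves you with open questions. Do the two new bonds form in one stage, or is there an intermediate on the way? Which of them has come further at the transition state? And which partner gives electrons?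

Go to the saddle point. The optimised structure has lengths of 2.10 Å for C9-C3 and 2.45 Å for N1-C2 at the transition state. For comparison, the finished ring has C9-C3 measuring 1.54 Å at the product end of the path and N1-C2 measuring 1.50 Å. How far has each bond come? You need a scale for that: the charges are IAO charges and the bond orders are of Wiberg's kind, in the IAO basis, at B3LYP-D3(BJ)/def2-SVP. C9-C3 has covered 43% of the way to its product bond order at the transition state, and N1-C2 has covered 22% of the way to its product bond order. Along the path N1-C2 lags behind C9-C3. The path has a single stage, and the transition state is early. What about the bonds already present? The calculation has C9-N8 with a bond order of 1.23 at the transition state, C3-C2 with a bond order of 1.39 and N8-N1 with a bond order of 2.30.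

Now the electrons. Compare the frontier orbitals of the two partners: the gap from the HOMO of partner A to the LUMO of partner B at B3LYP-D3(BJ)/def2-SVP, 2.1 eV, is smaller than the gap from the HOMO of partner B to the LUMO of partner A at B3LYP-D3(BJ)/def2-SVP, 5.3 eV. At the saddle point, partner A has given up 0.23 e of charge at the transition state, and partner B has taken up 0.23 e of charge at the transition state.

How high is the climb, and where does it end? Energies are given in electronic energy at ωB97M-V/def2-TZVP//B3LYP-D3(BJ)/def2-SVP in the gas phase and a barrier is counted from the complex of the two partners, unless something else is named. The calculation gives a barrier of 12.7 kcal/mol at ωB97M-V/def2-TZVP//B3LYP-D3(BJ)/def2-SVP in the gas phase, in electronic energy, above the complex of the two partners. The step closes with a -27.0 kcal/mol reaction energy at ωB97M-V/def2-TZVP//B3LYP-D3(BJ)/def2-SVP in the gas phase, in electronic energy, between the minima at the two ends of the path.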